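`CC(C)[N:2]=[N+:7]=[N-:6].Clc1cccc([C:4]#[N:8])c1`

Before any energy, what do the structures themselves say? In the azide, N2 carries the isopropyl group, N6 is the bare end of the chain of three nitrogens, and N7 stands between them. In the nitrile, C4 carries a benzene ring with a chlorine meta to the cyano group, and N8 carries nothing further. The reaction as drawn is `CC(C)[N:2]=[N+:7]=[N-:6].Clc1cccc([C:4]#[N:8])c1>>CC(C)[n:2]1[n:7][n:6][n:8][c:4]1-c1cccc(Cl)c1`. The step drawn here, read from left to right, is a 1,3-dipolar cycloaddition of an organic azide to a cyano group.

What must happen to the atoms? Two bonds must form, N2-C4 and N6-N8, and the drawn product is a ring of four nitrogens and one carbon, with the isopropyl group on N2 and the chlorophenyl ring on C4. At the saddle point the reacting atoms form a ring of five atoms. That structure and the minima on both sides were optimised at B3LYP-D3(BJ)/def2-SVP, and every other level here is a single point on those geometries.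

A sceptic has three questions. What does each other level do to the barrier? How high is the barrier at each level? And what becomes of the reaction energy? Energies are given in electronic energy at B3LYP-D3(BJ)/def2-SVP in the gas phase and a barrier is counted from the separated molecules, unless something else is named.

Begin by keeping the basis set and changing the functional. With B3LYP-D3(BJ)/def2-SVP as the reference, B3LYP/def2-SVP//B3LYP-D3(BJ)/def2-SVP gives a barrier, counted from the separated molecules, that is 7.2 kcal/mol higher, in electronic energy in the gas phase. Now keep the functional and change the basis set. With B3LYP-D3(BJ)/def2-SVP as the reference, B3LYP-D3(BJ)/6-31G(d)//B3LYP-D3(BJ)/def2-SVP moves the barrier, counted from the separated molecules, by no more than 0.9 kcal/mol, in electronic energy in the gas phase: the two values count as about the same. What of a different functional on that same basis set? With B3LYP-D3(BJ)/def2-SVP as the reference, M06-2X/6-31G(d)//B3LYP-D3(BJ)/def2-SVP gives a barrier, counted from the separated molecules, that is 3.4 kcal/mol higher, in electronic energy in the gas phase. The last level differs in both functional and basis set. With B3LYP-D3(BJ)/def2-SVP as the reference, ωB97M-V/def2-TZVP//B3LYP-D3(BJ)/def2-SVP gives a barrier, counted from the separated molecules, that is 4.8 kcal/mol higher, in electronic energy in the gas phase.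

Those are shifts, and a shift gives no height. What are the barriers themselves? Level after level on the same structures (the saddle point and the minima on both sides, from B3LYP-D3(BJ)/def2-SVP), the barrier in electronic energy above the separated molecules in the gas phase reads 19.5 kcal/mol at B3LYP-D3(BJ)/def2-SVP, 26.7 kcal/mol at B3LYP/def2-SVP, 18.6 kcal/mol at B3LYP-D3(BJ)/6-31G(d), 22.9 kcal/mol at M06-2X/6-31G(d) and 24.3 kcal/mol at ωB97M-V/def2-TZVP.

The product end of the path needs the same check, level by level. The step begins this list with a reaction energy that comes to -33.0 kcal/mol between the separate, relaxed molecules of the two sides, in electronic energy at B3LYP-D3(BJ)/def2-SVP in the gas phase. Next comes a reaction energy that comes to -25.7 kcal/mol between the separate, relaxed molecules of the two sides, in electronic energy at B3LYP/def2-SVP//B3LYP-D3(BJ)/def2-SVP in the gas phase. The third entry is a reaction energy that comes to -33.7 kcal/mol between the separate, relaxed molecules of the two sides, in electronic energy at B3LYP-D3(BJ)/6-31G(d)//B3LYP-D3(BJ)/def2-SVP in the gas phase. The fourth entry is a reaction energy that comes to -38.0 kcal/mol between the separate, relaxed molecules of the two sides, in electronic energy at M06-2X/6-31G(d)//B3LYP-D3(BJ)/def2-SVP in the gas phase. The list closes with a reaction energy that comes to -34.3 kcal/mol between the separate, relaxed molecules of the two sides, in electronic energy at ωB97M-V/def2-TZVP//B3LYP-D3(BJ)/def2-SVP in the gas phase.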